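How does this molecule get from the left side to the right side, and what does it cost: `c1ccc(-c2cc[c:8]([N+:2]#[C-:3])cc2)nc1>>c1ccc(-c2cc[c:8]([C:3]#[N:2])cc2)nc1`?

Start with what the drawing shows. C8 is a ring carbon, and on the left it carries N2, which is triple-bonded to the terminal atom C3. N2 bears a formal positive charge and C3 a formal negative one. The ring position opposite C8 carries a pyridine ring, attached through the carbon next to the pyridine nitrogen. On the right, C8 carries C3, and N2 is the terminal atom.

As drawn, from left to right, this step is a rearrangement of an isocyanide to a nitrile.

Two bonds change: C8-C3 forms and C8-N2 breaks. N2 and C3 stay joined to each other on both sides.

One definition will be useful: by bond order is meant the Wiberg bond order in the IAO basis, by charge the IAO charge, at B3LYP-D3(BJ)/def2-SVP.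

What could be foreseen from these structures alone? The forecaster pictured C8 bridging both atoms of the cyanide unit in a triangular arrangement. The forecaster reasoned that the pyridyl substituent would be mildly electron withdrawing and would raise the barrier a little. It argued that the ring pi system should ease the bridged arrangement and bring the barrier down. At the saddle point one would expect C8-N2 to be stretched and C8-C3 to be still long. The forecaster assumed that C8 would sit over the middle of the cyanide unit with a slight bias toward N2. It expected C8-N2 to have lost more bond order than C8-C3 had gained, and it concluded that the breaking bond would be further along.

Now the saddle point itself. The optimised structure has 1.63 Å for C8-C3 and 1.78 Å for C8-N2 at the transition state. C8 thus sits nearer C3, so the forecast of a slight bias toward N2 does not hold. The forecast of 1.95 Å for C8-C3 is 0.32 Å longer than the calculated value. The forecast of 1.85 Å for C8-N2 is 0.07 Å longer than the calculated value and counts as a hit. For scale, the two ends of the path show a C8-N2 distance of 1.38 Å at the reactant end of the path and a C8-C3 distance of 1.43 Å at the product end of the path.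

How far has each bond changed at that point? The same structure carries C8-C3 with a bond order of 0.69 at the transition state and C8-N2 with a bond order of 0.45. C8-C3 has covered 62% of the way to its product bond order, and C8-N2 has covered 59% of the way to its product bond order. Between these two bonds the calculation finds a synchronicity of 0.97 at the transition state. The blind forecast that C8-N2 would be further along than C8-C3 at the transition state stays open: the calculation does not settle it. As for where this point lies, the two forming and breaking bonds have made 61% of their change in bond order on average at the transition state, and this is a late transition state. The path runs in one stage.

How high is the climb to that point? Barriers are counted from the reactant at its lowest located minimum; unless something else is named they are given in free energy (harmonic, 1 M), in the gas phase, at ωB97M-V/def2-TZVP//B3LYP-D3(BJ)/def2-SVP. For this step the calculation gives a 36.1 kcal/mol barrier in free energy (harmonic, 1 M) above the reactant at its lowest located minimum at ωB97M-V/def2-TZVP//B3LYP-D3(BJ)/def2-SVP in the gas phase. The blind forecast of 38.0 kcal/mol for the barrier in free energy (harmonic, 1 M) above the reactant at its lowest located minimum at ωB97M-V/def2-TZVP//B3LYP-D3(BJ)/def2-SVP in the gas phase lies 1.9 kcal/mol over the calculated value and counts as a hit.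

And the surrounding medium? Going from the gas phase to the SMD (solvation model based on density) continuum model of acetonitrile at B3LYP-D3(BJ)/def2-SVP, in electronic energy, moves the barrier, counted from the reactant at its lowest located minimum, by 0.6 kcal/mol, which counts as about the same.

Where does the step end? Across its two sides the calculation finds a -19.4 kcal/mol reaction energy in free energy (harmonic, 1 M) between the separate, relaxed molecules of the two sides at ωB97M-V/def2-TZVP//B3LYP-D3(BJ)/def2-SVP in the gas phase.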